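The groups on and next to the reacting atoms can be read from the drawing: `C[C:6](=[CH2:9])[CH-:1][N+:2](c1cc(F)cc(F)c1)=[CH2:3]>>C[C:6]1=[CH:1][N:2](c2cc(F)cc(F)c2)[CH2:3][CH2:9]1`. As drawn, from left to right, this step is a 1,5-electrocyclisation of a C-vinyl azomethine ylide.

The reactant is an open chain with two formal charges of opposite sign, a negative one on C1 and a positive one on N2. N2 carries a phenyl ring with two fluorine atoms, each meta to the nitrogen, and is double-bonded to C3, a methylene end. C1 bears one hydrogen and links N2 to C6. C6 carries a methyl group and is double-bonded to C9, the other methylene end. The chain joining these two methylene ends runs through five atoms: C3, N2, C1, C6 and C9. The product is an uncharged five-membered ring with N2 as its one nitrogen. The new bond is C3-C9, which closes that ring, and no connection between two atoms is gone. In the same step, N2-C3 drops to a single bond and C6-C9 drops to a single bond, while C1-C6 rises to a double bond.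

The comparison is of electronic energies in the gas phase; one set of geometries, optimised at B3LYP-D3(BJ)/def2-SVP, serves both levels; a reaction energy is the difference between the reactant and the product, each at its lowest located minimum. The reaction energy of this step is -48.6 kcal/mol at B3LYP-D3(BJ)/def2-SVP, -52.8 kcal/mol at ωB97M-V/def2-TZVP; the shift is -4.2 kcal/mol. For this class (124 counted steps), the median shift is -6.4 kcal/mol and eight of ten fall between -8.1 kcal/mol and -3.9 kcal/mol; this step is among those counted and lies inside that span. On a further step of the class, its reaction energy at B3LYP-D3(BJ)/def2-SVP less 6.4 kcal/mol stands for the one at ωB97M-V/def2-TZVP, with a margin of 2.5 kcal/mol, as far as that span reaches from the median; it is the shift's spread that the margin measures: how near either level comes to the true value is another matter. For this step the rule yields -48.6 kcal/mol less 6.4 kcal/mol, that is -55.0 kcal/mol; at ωB97M-V/def2-TZVP the calculation gives -52.8 kcal/mol, a gap of 2.2 kcal/mol, inside the margin.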